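`[CH2:9]=[N+:1]=[N-:6].c1coc([C:2]#[CH:8])n1>>c1coc([C:2]2=[CH:8][N:6]=[N:1][CH2:9]2)n1`

`[CH2:9]=[N+:1]=[N-:6].COC(=O)c1ccc([C:2]#[CH:8])cc1>>COC(=O)c1ccc([C:2]2=[CH:8][N:6]=[N:1][CH2:9]2)cc1`

The pair shown is made of two reactions of a single class: from left to right as drawn, a 1,3-dipolar cycloaddition of a diazo compound to an alkyne each time.

Both reactions start from the same diazomethane, and in both its partner is a terminal alkyne. Labels for the diazo part: C9 is the methylene carbon, N1 the central nitrogen, N6 the end nitrogen. N1 carries the formal plus charge and N6 the formal minus charge. In the alkyne, C8 is the carbon with the hydrogen and C2 the carbon with the substituent. Each left-hand side is two separate molecules. Each right-hand side is one molecule, with a five-membered ring running C2, C8, N6, N1, C9 and back to C2.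

Same bond changes in both members. C9-C2 forms and N6-C8 forms. C9-N1 drops to a single bond, and C2-C8 drops from a triple to a double bond. The formal charges on N1 and N6 are gone on the right-hand side.

Now the one changed group. The oxazol-2-yl member has an oxazole ring on C2, attached through the ring carbon between its oxygen and its nitrogen. The 4-(methoxycarbonyl)phenyl member has a benzene ring on C2, with the ester group at the ring position opposite the attachment. On the left-hand side the group sits on the alkyne carbon C2, on the right-hand side on the ring atom C2: on each side, directly on an atom whose bonds change. The ester group is separated from C2 by the benzene ring.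

A reaction energy is, for both members, the difference between the separate, relaxed molecules of the two sides, left-hand side subtracted from right-hand side; a difference of 1.0 kcal/mol or less is too close to call; above that, the lower reaction energy is the more negative or less positive one; the structures of reactants and products were optimised once, at B3LYP-D3(BJ)/def2-SVP, and both levels use them; the reaction energies compared are electronic ones, for the gas phase.

Taken at B3LYP/def2-SVP, the reaction energy is -55.3 kcal/mol in the oxazol-2-yl member's case and -49.5 kcal/mol in the 4-(methoxycarbonyl)phenyl member's, so that the oxazol-2-yl member lies 5.8 kcal/mol lower.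

For the reaction energy at B3LYP-D3(BJ)/def2-SVP the calculation returns -60.2 kcal/mol for the oxazol-2-yl member and -55.0 kcal/mol for the 4-(methoxycarbonyl)phenyl member: a difference of 5.2 kcal/mol, and the oxazol-2-yl member lies lower.

The difference, the 4-(methoxycarbonyl)phenyl member's reaction energy less the oxazol-2-yl member's, is itself a reaction energy: that of a formal exchange, the 4-(methoxycarbonyl)phenyl member's reaction run forwards and the oxazol-2-yl member's run backwards.

Between B3LYP/def2-SVP and B3LYP-D3(BJ)/def2-SVP the shifts in reaction energy are -4.9 kcal/mol for the oxazol-2-yl member, -5.5 kcal/mol for the 4-(methoxycarbonyl)phenyl member; with its sign, the difference is +5.8 kcal/mol before and +5.2 kcal/mol after the change, 0.6 kcal/mol apart.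

For this class the count runs over 329 pairs, which draw on 315 reactions: this change of level shifts a reaction energy by 6.8 kcal/mol and the difference within a pair by 0.7 kcal/mol, median sizes; in eight pairs out of ten the difference changes by at most 1.7 kcal/mol; a lower member is named at B3LYP/def2-SVP in 241 pairs; at B3LYP-D3(BJ)/def2-SVP that member stays lower in 218, gives way in 5, and the call is too close in 18; this pair is part of that count.

Looking ahead to the next pair of this class, estimate the difference at B3LYP-D3(BJ)/def2-SVP by the one at B3LYP/def2-SVP; eight times out of ten the two lie within 1.7 kcal/mol; of the 241 ranked pairs the ranking survives in 218; one reaction energy alone shifts by 6.8 kcal/mol in the median, at least double the 0.7 kcal/mol of a difference; the counts compare one setting with the other and give no verdict on either level.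

Held against that rule, this pair's difference changes by 0.6 kcal/mol, within the rule's 1.7 kcal/mol; at B3LYP/def2-SVP as at B3LYP-D3(BJ)/def2-SVP, the lower reaction energy belongs to the oxazol-2-yl member.

How often such an estimate holds was counted on some computed cases of the class; for further cases it may hold less often.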